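`[NH:3]([c:2]1[c:5](cc(=O)n2[C@@H](C(=O)Nc3ccccc3)CSc12)Cc1c2ccccc2ccc1)[C:4]([CH3:7])=[O:1]`

Carbon C4 bears O1 and the methyl carbon C7, and N3 bears H3 and the ring carbon C2 in `[NH:3]([c:2]1[c:5](cc(=O)n2[C@@H](C(=O)Nc3ccccc3)CSc12)Cc1c2ccccc2ccc1)[C:4]([CH3:7])=[O:1]`. The step is a turn around the bond from carbon to nitrogen in an N-aryl amide. Carbon C2 belongs to the pyridone ring, between the sulfur-bearing ring carbon and C5, which carries the naphthylmethyl arm. Behind the energies and geometries stands OrbMol v2 (a neural network potential).

The forecaster read C4-N3 as the partial double bond of a secondary acetamide whose nitrogen carried a very crowded aryl group, and judged that the groups flanking C2 held the pyridone ring nearly perpendicular to the amide plane. With the ring in that position, it reasoned, the nitrogen lone pair leaked little into the ring and stayed available to the carbonyl, which kept the barrier near that of a simple alkyl amide, perhaps a little below it because the ring remained mildly electron-withdrawing. During the turn it pictured the lone pair leaving conjugation, N3 pyramidalizing, the axis stretching and C4-O1 shortening. It favoured a saddle with the lone pair placed to limit repulsion with O1, and it let the ring slide past the methyl with only a little added strain from the ortho groups. For the end form, with the ring beside C7 and H3 beside O1, it counted the loss of the favourable amide dipole arrangement and some contact between methyl and ring. The ring's face toward the methyl, it thought, softened that penalty and perhaps added some attraction, and it placed the end above the start.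

Barriers start from the starting form, as gas-phase electronic energy, save where noted. The turn takes a climb of 19.4 kcal/mol in electronic energy to the saddle point, with a barrier of 20.2 kcal/mol in free energy at 298 K, low modes after Grimme. The path was traced from one starting conformer. The path also gives 20.5 kcal/mol in electronic energy for the reverse step. The second minimum sits 1.1 kcal/mol below the first in electronic energy. The free energy of the step at 298 K comes to -0.5 kcal/mol. The side of O1 is held by C2 in the first minimum and by H3 in the second minimum. The torsion angle O1-C4-N3-H3 moves from about 170° through 49° at the transition state to about 5°. The dihedral angle O1-C4-N3-C2 is about 5° in the first minimum, -72° in the transition state and about 165° in the second minimum. At the transition state both groups on N3 lean toward O1, one on each face of the carbonyl plane. At the transition state C4-N3 measures 1.46 Å; it is 1.38 Å in the first minimum and 1.38 Å in the second minimum. The angle sum at N3 reads about 330° in the transition structure, against 358° in the first minimum and 357° in the second minimum. Just one of the two paths over the top was computed. C4-C7 is 1.51 Å in the first minimum, 1.50 Å at the transition state and 1.51 Å in the second minimum. A turn about N3-C2 comes with the motion. The twist about N3-C2 (zero when flat) moves from about 80° through about 35° in the transition state to about 85°. The potential approximates ωB97M-V in def2-TZVPD. The forecast of 17.0 kcal/mol for the barrier in electronic energy ended up 2.4 kcal/mol too low. The guess for the end minus the start in electronic energy, 2.5 kcal/mol, turned out 3.6 kcal/mol too high. On the axis at the saddle point the forecaster named 1.44 Å, which is 0.02 Å too short.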